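`C1CC1[C:5]#[N+:8][O-:2].CC[C:3]#[C:7]C`

Which alkyne carbon ends up bonded to O2 when `C1CC1[C:5]#[N+:8][O-:2]` meets `CC[C:3]#[C:7]C`: C3, the one carrying the ethyl group, or C7, the one carrying the methyl group?

Read the two partners carefully. In the cyclopropyl partner, C5 carries the three-membered ring and is triple-bonded to N8. N8 has the formal positive charge, and O2, bonded to N8, has the formal negative charge. That leaves C5 and O2 as the two atoms that take up new bonds, with N8 between them. In the alkyne, C3 and C7 are joined by a triple bond, and the two carbons differ only in the group each holds: ethyl on C3, methyl on C7. Each reacting atom of the cyclopropyl partner needs one alkyne carbon, and there are two ways to pair them.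

Path 2 is `C1CC1[C:5]#[N+:8][O-:2].CC[C:3]#[C:7]C>>CC[c:3]1[c:5](C2CC2)[n:8][o:2][c:7]1C`. Here C5-C3 forms and O2-C7 forms. Going round the ring of `CC[c:3]1[c:5](C2CC2)[n:8][o:2][c:7]1C`, I meet C3 with its ethyl group, C5 with its cyclopropyl ring, N8, O2, C7 with its methyl group, and then C3 again. The methyl-bearing carbon is bonded to O2 in this product.

Path 1 is `C1CC1[C:5]#[N+:8][O-:2].CC[C:3]#[C:7]C>>CC[c:3]1[o:2][n:8][c:5](C2CC2)[c:7]1C`. The pairing is swapped: C5-C7 forms and O2-C3 forms. Going round the ring of `CC[c:3]1[o:2][n:8][c:5](C2CC2)[c:7]1C`, I meet C3 with its ethyl group, O2, N8, C5 with its cyclopropyl ring, C7 with its methyl group, and then C3 again. The ethyl-bearing carbon is bonded to O2 in this product.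

A note on the labels: C5 meets C3 on path 2 and C7 on path 1, while O2 meets C7 on path 2 and C3 on path 1. N8 takes up no new bond on either path and sits between C5 and O2 in both rings. Both products have a five-membered ring built from the same five labelled atoms. What separates the products is where the ethyl and methyl groups stand.

That leaves three open questions. How far has each new bond come at each transition state? What barrier does each path show? Can the two barriers separate the paths?

One convention for tracking the bonds: bond orders are Wiberg bond orders in the IAO basis, at B3LYP-D3(BJ)/def2-SVP.

In the transition state of path 2, the reacting atoms form a ring of five atoms. Taking that structure bond by bond, C5-C3 has made 21% of its change in bond order at the transition state of path 2, and O2-C7 has made 16% of its change in bond order.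

Path 1 has the swapped pairing, and its transition state also has a ring of five reacting atoms. Here, C5-C7 has made 21% of its change in bond order at the transition state of path 1, and O2-C3 has made 16% of its change in bond order.

Where do these saddle points sit along their paths? In the calculation, the transition state is early in both paths.

Now the energies, with the convention for these notes: energies are given in electronic energy at ωB97M-V/def2-TZVP//B3LYP-D3(BJ)/def2-SVP in the gas phase and a barrier is counted from the separated molecules, unless something else is named.

What barrier does each path show? The barrier in electronic energy above the separated molecules at ωB97M-V/def2-TZVP//B3LYP-D3(BJ)/def2-SVP in the gas phase on path 1, 16.1 kcal/mol, and that on path 2, 15.7 kcal/mol, are about the same. Set side by side, the barrier in electronic energy above the separated molecules at ωB97M-V/def2-TZVP//B3LYP-D3(BJ)/def2-SVP in the gas phase of path 2 and that of path 1 lie 0.4 kcal/mol apart, which counts as about the same. The verdict to write down: path 2 and path 1 lie too close to name a winner.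

Do the two transition states differ in how their forming bonds have come along? The two paths are about the same in the mean share of their change in bond order that the two forming bonds have made and the synchronicity, all at the transition state.

And what about the two products? For these, the reaction energy in electronic energy between the separate, relaxed molecules of the two sides at ωB97M-V/def2-TZVP//B3LYP-D3(BJ)/def2-SVP in the gas phase on path 1, -83.5 kcal/mol, and that on path 2, -83.9 kcal/mol, are about the same.

One last look at the pair of barriers: the barrier in electronic energy above the separated molecules at B3LYP-D3(BJ)/def2-SVP in the gas phase on path 1, 12.1 kcal/mol, and that on path 2, 11.7 kcal/mol, are about the same.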